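What happens, bond by bond and in energy, when the two molecules of the step below combine, and where on its path does the transition state lie?

The reaction as drawn is `c1ccc([C:5]#[N+:6][CH2-:4])cc1.[CH:9]#[CH:2]>>c1ccc([C:5]2=[N:6][CH2:4][CH:2]=[CH:9]2)cc1`.

As drawn, from left to right, this step is a 1,3-dipolar cycloaddition of a nitrile ylide to an alkyne.

The answer begins at the reactant end of the path, with the two molecules `[CH2-][N+]#Cc1ccccc1` and `C#C`. In `c1ccc([C:5]#[N+:6][CH2-:4])cc1` a phenyl ring is attached to C5, and C5 is joined to N6 by a triple bond. N6 bears the positive formal charge and carries C4, a methylene end that bears the negative formal charge. In `[CH:9]#[CH:2]` the atoms C9 and C2 are joined by a triple bond, and each of them carries one hydrogen. The drawn reactants share no bond.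

Now the product side, `c1ccc([C:5]2=[N:6][CH2:4][CH:2]=[CH:9]2)cc1`. Two bonds form: C5-C9 and C4-C2. The product as drawn holds a five-membered ring. Going round it from the carbon with the phenyl ring, the atoms are C5, N6, C4, C2 and C9. C9-C2 is drawn triple on the left and double on the right. C5 is joined to N6 by a double bond, C4 keeps its two hydrogens, and the drawing of the product carries no formal charge.

Three things are open: the place of the transition state, its height, and the progress of the two forming bonds there.

In the calculation, the level is B3LYP-D3(BJ)/def2-SVP in the gas phase, the energies are given in electronic energy and a barrier is counted from the complex of the two partners, unless something else is named. For the bonds, bond orders are Wiberg bond orders in the IAO basis.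

Where on the path does the transition state lie? The transition state is reached at 28% of the stretch of the path in which the bonds change. The atoms to look at there are C5 with C9 and C4 with C2: once 28% of the stretch of the path in which the bonds change lies behind, the electronic energy at B3LYP-D3(BJ)/def2-SVP in the gas phase has come to 9.5 kcal/mol above the complex of the two partners; C5-C9 measures 2.46 Å (bond order 0.21), C4-C2 measures 2.50 Å (0.21).

How high is this transition state? The calculation gives a barrier that comes to 9.5 kcal/mol in electronic energy above the complex of the two partners at B3LYP-D3(BJ)/def2-SVP in the gas phase. Beside it stands a barrier that comes to 11.1 kcal/mol in electronic energy above the complex of the two partners at ωB97M-V/def2-TZVP//B3LYP-D3(BJ)/def2-SVP in the gas phase.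

How far have the two forming bonds come at the transition state? Early or late is judged here by the bond orders: on average the two forming bonds have come 19% of their way at the transition state (early under 40%, late over 60%), which makes it early; the place on the way, in per cent of the stretch, is a second measure.

The path has a single stage.

Where do C5-C9 and C4-C2 stand toward the close of the stretch in which the bonds change? Once 97% of the stretch of the path in which the bonds change lies behind, the electronic energy at B3LYP-D3(BJ)/def2-SVP in the gas phase has come to 69.3 kcal/mol below the complex of the two partners; C5-C9 measures 1.72 Å (bond order 0.97), C4-C2 measures 1.54 Å (1.00).

From the point at 97% of that stretch the energy has 21.3 kcal/mol yet to fall to the minimum at the product end of the path.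

The calculation gives the step a -90.6 kcal/mol reaction energy in electronic energy between the minima at the two ends of the path at B3LYP-D3(BJ)/def2-SVP in the gas phase.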